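Let us begin with the ring of atoms in which the bonds change, and you can read it from the reaction as drawn: `Fc1ccc([C:4]#[N+:1][O-:5])cc1.C[C:6]#[C:2]Br>>C[c:6]1[c:4](-c2ccc(F)cc2)[n:1][o:5][c:2]1Br`. Which atoms make up that ring? At the saddle point the reacting atoms form a ring of five: C4, N1 and O5 from one partner, C6 and C2 from the other.

Take the partners in turn. The nitrile oxide `[O-:5][N+:1]#[C:4]c1ccc(F)cc1` carries a chain of three atoms on its fluorinated benzene ring: C4 is bonded to that ring, a triple bond joins C4 to N1, and a single bond joins N1 to O5. N1 bears the formal positive charge and O5 the formal negative one. The bromoalkyne `C[C:6]#[C:2]Br` has a triple bond between C6 and C2, with a methyl group on C6 and bromine on C2.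

What joins what? Read the labels in the product `C[c:6]1[c:4](-c2ccc(F)cc2)[n:1][o:5][c:2]1Br`. There C4 is bonded to C6 and O5 is bonded to C2, so two bonds form and the atoms of both partners close into one isoxazole ring. And which bonds give way? As drawn, none breaks. C4-N1 and C6-C2 are triple bonds in the partners and ring bonds in the product, while N1-O5 is drawn single on both sides. The formal charges on N1 and O5 are gone in the product. All of this happens in a single reaction step. How high is its barrier?

Energies are electronic, at B3LYP-D3(BJ)/def2-SVP; the barrier is counted from the complex of the two partners; each number in a solvent rests on single points at the gas-phase geometries and is set against the gas phase; 0.5 kcal/mol or less counts as about the same. For this step the calculation finds a barrier of 20.0 kcal/mol in the gas phase. The bromine stays on C2 throughout, and the methyl group stays on C6. With the conductor-like model, acetonitrile raises the barrier by 0.3 kcal/mol; toluene raises it by 0.2 kcal/mol: both count as about the same as in the gas phase. With SMD, acetonitrile raises the barrier by 0.1 kcal/mol; toluene raises it by 0.3 kcal/mol: both count as about the same as in the gas phase. For each solvent the two continuum models, the conductor-like one and SMD, give barriers within 0.5 kcal/mol of each other. Charges are IAO charges. The labelled atoms are the carbon C4, nitrogen N1 and oxygen O5 of the nitrile oxide and the two alkyne carbons C6 and C2; at them C4-C6 and O5-C2 form, and C4-N1, N1-O5 and C6-C2 change their order. Signs aside, the labelled atoms bear 0.15 e less charge at the transition state than at the reactant end of the path. Of every 100 steps computed alike whose labelled atoms bear over 0.10 e less charge, signs aside, at the transition state, acetonitrile in the conductor-like model lowers the barrier in 31, leaves it about the same in 36 and raises it in 33: this step is one of the 36 with about the same barrier; in SMD acetonitrile leaves this step's barrier about the same.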